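`O=c1o[cH:6][cH:3][cH:2][cH:8]1.O=C[C:7](F)=[CH2:1]>>O=C[C@@:7]1(F)[C@@H:6]2OC(=O)[C@@H:8]([CH:2]=[CH:3]2)[CH2:1]1`

`O=c1o[cH:6][cH:3][cH:2][cH:8]1.CC[C:7](C=O)=[CH2:1]>>CC[C@:7]1(C=O)[C@@H:6]2OC(=O)[C@@H:8]([CH:2]=[CH:3]2)[CH2:1]1`

Each of the two reactions drawn here, read from left to right, is a Diels-Alder reaction of a 2-pyrone with an alkene.

The diene is the same in both members: the pyrone, a six-membered ring of five carbons and one oxygen, with a carbonyl carbon bonded to the ring oxygen. Its two ring double bonds are C8-C2 and C3-C6; C8 is bonded to the carbonyl carbon, and C6 to the ring oxygen. The alkene in each member has a methylene end, C1, doubly bonded to C7, and C7 bears a formyl group. Two bonds form, C8-C1 and C6-C7, and no bond breaks. C8-C2, C3-C6 and C1-C7 each drop to a single bond, and C2-C3 rises to a double bond. The one group that is changed stands directly on C7, an atom that gains a bond: a fluorine atom in the fluoro member, an ethyl group in the ethyl member. Each product is a bridged bicyclic lactone with C6 and C8 as bridgeheads. Three bridges join them: the ring oxygen with the carbonyl carbon, C3 with C2, and C7 with C1. In each product, C7 is bonded to C1, C6, the formyl carbon and the changed group.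

A barrier means, for both members, the height above the separated molecules; the geometries come from the gas phase for both media; two barriers that lie 1.0 kcal/mol or less apart count as too close to call; the kind of energy and the level stay the same throughout: electronic energy, at B3LYP-D3(BJ)/def2-SVP. In the gas phase the barrier is 13.9 kcal/mol for the fluoro member and 14.0 kcal/mol for the ethyl member; the gap, 0.1 kcal/mol, is too close to call. In a conductor-like polarizable continuum model of acetonitrile, the fluoro member has a barrier of 14.0 kcal/mol and the ethyl member one of 15.1 kcal/mol: the fluoro member has the lower barrier, by 1.1 kcal/mol. Between the gas phase and the conductor-like model of acetonitrile the two barriers move by +0.1 kcal/mol (the fluoro member) and +1.1 kcal/mol (the ethyl member); the gap, the ethyl member's barrier less the fluoro member's, goes from +0.1 kcal/mol to +1.1 kcal/mol: a move of 1.0 kcal/mol. Among 178 counted pairs that 125 reactions of the class form, by size, the median move is 0.6 kcal/mol for a barrier and 0.7 kcal/mol for a gap, and eight gaps of ten move by 1.2 kcal/mol or less; of the 128 pairs whose gap is called in the gas phase, the order in the conductor-like model of acetonitrile is the same in 111, the reverse in none and too close to call in 17; this pair is among those counted. With a further pair of the class in view, take the gap in the gas phase as the estimate of the gap in the conductor-like model of acetonitrile, usually to within 1.2 kcal/mol; the barriers themselves move no further in this class: 0.6 kcal/mol in the median against 0.7 kcal/mol; these numbers are on the change of medium alone, not on how true the continuum model is. This pair's gap moves by 1.0 kcal/mol, within the allowance of 1.2 kcal/mol; too close to call in the gas phase, the pair's order is called in the conductor-like model of acetonitrile: the fluoro member has the lower barrier.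

How often such an estimate holds was counted on some computed cases of the class; for further cases it may hold less often.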